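Note to self, start with the groups on and next to the reacting atoms, read straight off the drawing: `COC(=O)C[C:5]1=[CH:1][C@@H:7](C)[C:3](=[O:6])[CH2:9]1>>COC(=O)C[C:5](/[CH:1]=[CH:7]/C)=[CH2:9].[C-:3]#[O+:6]`. The left side is one molecule, `COC(=O)C[C:5]1=[CH:1][C@@H:7](C)[C:3](=[O:6])[CH2:9]1`, a five-membered carbon ring with the atoms in the order C3, C7, C1, C5, C9 and back to C3. C3 is the ketone carbon; it carries O6 and no hydrogen. C7, on one side of it, holds a methyl group and a hydrogen, and it is the one stereocentre in the drawing. C9, on the other side, is a plain methylene with two hydrogens. C1 and C5 are the ring alkene: C1 has a hydrogen, and C5 has the side chain, a methylene leading to a methyl ester group. The ester group itself takes part in none of the bond changes. So the two ring bonds from C3 end at different carbons: one bearing a methyl group at C7, one unsubstituted at C9. The right side has two molecules, `C=C(/C=C/C)CC(=O)OC` and `[C-]#[O+]`.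

The step drawn here, read from left to right, is a cheletropic loss of carbon monoxide from a cyclic ketone to a diene.

Now the bookkeeping. Two bonds break, C7-C3 and C9-C3, and these are the two bonds that tie C3 into the ring. With both gone, C3 leaves with O6 as carbon monoxide, and the other four ring atoms make an open chain: C9, C5, C1, C7. No pair of unbonded atoms ends up bonded; everything else is a change of order along bonds already there. C7-C1 rises to a double bond. C5-C9 rises to a double bond. C1-C5 drops to a single bond. C3-O6 is drawn double in the ketone and triple in carbon monoxide, where the drawing puts a formal minus on C3 and a formal plus on O6.

No hydrogen moves: C1 and C7 keep one each, C9 keeps its two. Atom count: nine carbons and three oxygens on the left, eight carbons and two oxygens in the diene, one of each in carbon monoxide. In the diene C9 is the methylene end, C5 bears the intact ester side chain, and C7 bears the methyl group and is no stereocentre any more. The drawing marks the C7-C1 double bond as trans, with C5 and the methyl group on opposite sides.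

The calculation followed the path from the saddle point down to both ends. How far have C7-C3 and C9-C3 come at that saddle point?

A bond's progress is the share made of its change in Wiberg bond order from end to end of the path; the energies, electronic, in the gas phase, at B3LYP-D3(BJ)/def2-SVP, count from the minimum at the reactant end of the path. This step's barrier is 50.3 kcal/mol and its reaction energy +26.6 kcal/mol. The saddle point has C7-C3 at 2.16 Å (bond order 0.38) and C9-C3 at 2.05 Å (bond order 0.45). There the two breaking bonds have come 57% of their way on the mean; in its class, 333 steps computed alike, the median is 58% and eight of ten lie between 56% and 60%: this step lies at the lower edge of that span. These steps split at their median reaction energy, +28.4 kcal/mol: the less uphill half has its saddle points at a median of 57%, the other half at 58%: in this class the two halves do not part clearly; this step is of the less uphill half. Three classes computed alike, in the order of their median reaction energies, each with that median and with the median of how far the bonds have come at its saddle points: 166 steps of the kind an intramolecular Diels-Alder reaction: -36.3 kcal/mol, 35%; 657 steps of the kind a 1,3-dipolar cycloaddition of a diazo compound to an alkene: -23.3 kcal/mol, 34%; this step's own class, 333 steps: +28.4 kcal/mol, 58%. At the more reliable ωB97M-V/def2-TZVP the median reaction energy for the 1,3-dipolar cycloaddition of a diazo compound to an alkene would be about -31 kcal/mol in place of -23.3 kcal/mol.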